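The case is the ring closure `N/[CH:3]=[C:1](/O)[N:4]=[CH2:5]>>N[C@H:3]1[CH2:5][N:4]=[C:1]1O`, in which an open chain of four reacting atoms becomes a four-membered ring. How high is the barrier, and what is the reaction energy? Energies are given in electronic energy at B3LYP-D3/TZVP in the gas phase, unless something else is named, and a barrier is counted from the reactant as the data set optimised it on its own. The energies are the RGD1 data set's own, at B3LYP-D3/TZVP; the set assigned the saddle point to this reaction with a trained classifier and reports no path followed from it at a DFT level; bond orders and charges are ours, at B3LYP-D3(BJ)/def2-SVP on the data set's geometries.

The solution begins with the drawn structures. In the reactant `N/[CH:3]=[C:1](/O)[N:4]=[CH2:5]`, C3 carries the amino group and is doubly bonded to C1. C1 bears the hydroxyl group and is singly bonded to N4, and N4 is doubly bonded to the terminal methylene carbon C5. In the product `N[C@H:3]1[CH2:5][N:4]=[C:1]1O`, C3 and C5 are bonded to each other, so a ring of four atoms closes: C3, C1, N4 and C5. Reading the two drawings side by side gives the list of changes. C3-C5 forms. C1-C3 drops to a single bond. C1-N4 rises to a double bond. C5-N4 drops to a single bond. No bond is broken outright, no atom leaves, and no hydrogen changes its place. The reacting atoms at the saddle point are the same four that make up the ring of the product.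

Three questions remain open. How far has the new bond come at the saddle point? What has become of the three bonds whose order changes? What kind of transition state is this?

A word on the measures used: by bond order is meant the Wiberg bond order in the IAO basis, by charge the IAO charge, at B3LYP-D3(BJ)/def2-SVP on the data set's geometries. For the new bond, the calculation gives C3-C5 at 2.18 Å at the transition state, with a bond order of 0.57 for C3-C5. On its share of the change: C3-C5 has made 53% of its change in bond order. For the three bonds of the chain, the calculation gives a bond order of 1.22 for C1-C3, a bond order of 1.51 for C1-N4 and a bond order of 1.33 for C5-N4. Do the two carbons that join carry charge of opposite sign? The calculation gives a charge of -0.14 e on C3 and a charge of -0.09 e on C5. On the kind of saddle point, the calculation's own classification is that this is a central transition state.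

What does it cost to bring the two chain termini within bonding distance while three bond orders change? The calculation gives a barrier of 47.8 kcal/mol in electronic energy at B3LYP-D3/TZVP in the gas phase (above the reactant as the data set optimised it on its own). How do ring and open chain stand in energy to each other? Here the calculation gives a reaction energy of 3.9 kcal/mol in electronic energy at B3LYP-D3/TZVP in the gas phase (between the molecules of the two sides, each as the data set optimised it on its own). For the ring opening, the back reaction, the calculation gives a reverse barrier of 44.0 kcal/mol in electronic energy at B3LYP-D3/TZVP in the gas phase (above the product as the data set optimised it on its own).

Answer: a barrier of 47.8 kcal/mol in electronic energy at B3LYP-D3/TZVP in the gas phase (above the reactant as the data set optimised it on its own); a reaction energy of 3.9 kcal/mol in electronic energy at B3LYP-D3/TZVP in the gas phase (between the molecules of the two sides, each as the data set optimised it on its own).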